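In `FC(F)(F)O/[C:2]([CH:3]=[CH2:9])=[CH:7]/[CH:8]=[CH:11]\[CH3:10]` the trifluoromethoxy group sits on C2, and the same carbon bears a vinyl group made up of C3 and the terminal C9. C2 is double-bonded to C7, C7 is joined to C8, and C8 is double-bonded to C11, which carries the methyl carbon C10 with its hydrogen H10. The seven carbons of the chain run C10, C11, C8, C7, C2, C3, C9, so a methyl group stands at one end and a methylene end at the other. Counted from C10, C2 is the fifth atom of this chain and C9 the seventh.

Both paths break H10-C10. They part at the carbon that receives H10.

The one-seven hydrogen shift to EZ-alkenes, `FC(F)(F)O/[C:2]([CH:3]=[CH2:9])=[CH:7]/[CH:8]=[CH:11]\[CH3:10]>>FC(F)(F)O[C:2](=[CH:3]/[CH3:9])/[CH:7]=[CH:8]\[CH:11]=[CH2:10]`, forms H10-C9 at the methylene end of the vinyl group. Along this path C10-C11, C8-C7 and C2-C3 each rise to a double bond, while C11-C8, C7-C2 and C3-C9 each drop to a single bond. The trifluoromethoxy group stays on an alkene carbon, C2, and C9 ends as a methyl carbon.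

The one-five hydrogen shift to Z-alkene, `C=C/[C:2](OC(F)(F)F)=[CH:7]\[CH:8]=[CH:11]/[CH3:10]>>C=C[C@@H:2](OC(F)(F)F)/[CH:7]=[CH:8]\[CH:11]=[CH2:10]`, forms H10-C2 at the carbon that carries the trifluoromethoxy group. Here C10-C11 and C8-C7 each rise to a double bond, C11-C8 and C7-C2 each drop to a single bond, and the vinyl group stays as drawn. C2 ends as a saturated carbon bearing the former H10, the trifluoromethoxy group, the vinyl group and a diene chain.

The forecaster mistakenly reasoned that the five-atom shift would need an eclipsed arrangement with H10 in the plane of the pi system, whereas in such a shift the hydrogen passes over one face, out of that plane. It reasoned that the seven-atom shift could run through a gently helical triene with much less distortion. The forecaster argued that delivery of H10 to C2 would break the conjugation between the vinyl group and the diene. The forecaster expected that the seven-atom transition state would share part of the stabilization of a conjugated triene product. The forecaster thought that the trifluoromethoxy group would make C2 a poor acceptor for a hydrogen with partial hydridic character, which is probably mistaken, since the group draws electron density away from C2. The forecaster expected that the seven-atom shift would have the lower barrier by a clear margin.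

Here the level is ωB97M-V/def2-TZVP//B3LYP-D3(BJ)/def2-SVP in the gas phase, energies are told in electronic energy and a barrier is measured from the reactant at its lowest located minimum, save where something else is named. The blind forecast that the one-seven hydrogen shift to EZ-alkenes path would have the lower barrier holds: the barrier in electronic energy above the reactant at its lowest located minimum at ωB97M-V/def2-TZVP//B3LYP-D3(BJ)/def2-SVP in the gas phase on the one-seven hydrogen shift to EZ-alkenes path, 27.7 kcal/mol, is lower than that on the one-five hydrogen shift to Z-alkene path, 41.4 kcal/mol. As for the size of the separation, the blind forecast of 8.0 kcal/mol for the gap by which the one-seven hydrogen shift to EZ-alkenes path would lie below the other, both barriers taken in electronic energy above the reactant at its lowest located minimum at ωB97M-V/def2-TZVP//B3LYP-D3(BJ)/def2-SVP in the gas phase, came out 5.7 kcal/mol too small. The one-seven hydrogen shift to EZ-alkenes path is favoured over the one-five hydrogen shift to Z-alkene path, of the paths computed. Side by side, the barrier in electronic energy above the reactant at its lowest located minimum at ωB97M-V/def2-TZVP//B3LYP-D3(BJ)/def2-SVP in the gas phase of the one-seven hydrogen shift to EZ-alkenes path lies 13.7 kcal/mol below that of the one-five hydrogen shift to Z-alkene path.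

The next question is where H10 stands between the carbon it leaves and the carbon it reaches. One saddle point has lengths of 1.37 Å for H10-C9 and 1.37 Å for H10-C10 at the transition state of the one-seven hydrogen shift to EZ-alkenes path. The other has lengths of 1.46 Å for H10-C2 and 1.42 Å for H10-C10 at the transition state of the one-five hydrogen shift to Z-alkene path. Comparing the same bond across the fork, H10-C10 at the transition state of the one-seven hydrogen shift to EZ-alkenes path, 1.37 Å, is shorter than that bond at the transition state of the one-five hydrogen shift to Z-alkene path, 1.42 Å.

Lengths give one view of these saddle points, and bond orders give another. Bond orders are Wiberg bond orders in the IAO basis, at B3LYP-D3(BJ)/def2-SVP. In these terms, at the transition state of the one-seven hydrogen shift to EZ-alkenes path, H10-C10 and H10-C9 are about equally far along, and at the transition state of the one-five hydrogen shift to Z-alkene path, H10-C10 and H10-C2 are about equally far along. Along the reaction coordinate, the transition state is central in both paths. The two paths are about the same in the mean share of their change in bond order that the two forming and breaking bonds have made and the synchronicity, all at the transition state.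

The drawings set the two products apart: one is a triene with the trifluoromethoxy group on an alkene carbon, and the other has a saturated C2. For these endpoints, the reaction energy in electronic energy between the reactant and the product, each at its lowest located minimum at ωB97M-V/def2-TZVP//B3LYP-D3(BJ)/def2-SVP in the gas phase on the one-five hydrogen shift to Z-alkene path, 6.0 kcal/mol, is higher than that on the one-seven hydrogen shift to EZ-alkenes path, 1.5 kcal/mol. Finally, the barrier in electronic energy above the reactant at its lowest located minimum at B3LYP-D3(BJ)/def2-SVP in the gas phase on the one-seven hydrogen shift to EZ-alkenes path, 22.0 kcal/mol, is lower than that on the one-five hydrogen shift to Z-alkene path, 40.0 kcal/mol.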